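`C/[CH:13]=[CH:4]/[CH2:3][O:11][c:12]1[cH:9][cH:6][c:7](C(F)(F)C(F)(F)F)[cH:10][cH:2]1`

Take the bonds to be made and broken in this step, C9-C13 and O11-C3, and put the reaction beside them: `C/[CH:13]=[CH:4]/[CH2:3][O:11][c:12]1[cH:9][cH:6][c:7](C(F)(F)C(F)(F)F)[cH:10][cH:2]1>>C[C@@H:13]([CH:4]=[CH2:3])[C@@H:9]1[C:12](=[O:11])[CH:2]=[CH:10][C:7](C(F)(F)C(F)(F)F)=[CH:6]1`. Which of the two is new? C9-C13 forms, joining a carbon of the six-membered ring to the carbon that bears the methyl group. O11-C3 breaks, and that cuts the side chain off from the oxygen.

Now read the reactant `C/[CH:13]=[CH:4]/[CH2:3][O:11][c:12]1[cH:9][cH:6][c:7](C(F)(F)C(F)(F)F)[cH:10][cH:2]1` atom by atom. O11 is bonded to the ring carbon C12 and to the methylene carbon C3. C3 is bonded to C4, and C4 is double-bonded to C13, which bears the methyl group. In the ring, C9 is bonded to C12, and C7, opposite C12, carries the pentafluoroethyl group.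

What happens to the chain? C4-C13 drops to a single bond and C3-C4 rises to a double bond. You can see the result in `[CH2:3]=[CH:4][C@H:13](C)[C@H:9]1[CH:6]=[C:7](C(F)(F)C(F)(F)F)[CH:10]=[CH:2][C:12]1=[O:11]`: the chain has swapped ends. It was held through C3, and it is now held through C13, with a methylene end at C3.

What happens to the six-membered ring? C12-O11 rises to a double bond, giving a carbonyl group at C12, and C9-C12 drops to a single bond. C9-C6 drops to a single bond as well, while C6-C7 and C10-C2 each rise to a double bond. C9 now carries a hydrogen and the chain, and both C9 and C13 are stereocentres as drawn. So one bond forms, one breaks and seven change order.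

What shape do the reacting atoms take at the saddle point? O11, C3, C4, C13, C9 and C12 make a six-membered ring in a chair, with C9-C6, C6-C7 and C10-C2 outside it. How high is the climb to that chair?

Energies are electronic, at B3LYP-D3(BJ)/def2-SVP; the barrier is counted from the minimum at the reactant end of the path; each number in a solvent rests on single points at the gas-phase geometries and is set against the gas phase; 0.5 kcal/mol or less counts as about the same. In the calculation, the step has a barrier of 33.5 kcal/mol in the gas phase. In acetonitrile the conductor-like model lowers the barrier by 2.2 kcal/mol and SMD lowers it by 1.3 kcal/mol. In toluene the conductor-like model lowers the barrier by 1.2 kcal/mol and SMD lowers it by 0.3 kcal/mol: the second counts as about the same as in the gas phase. Of the two solvents in the conductor-like model, acetonitrile gives the lower barrier, by 1.0 kcal/mol. The charges are IAO charges. The labelled atoms are O11, the chain carbons C3, C4 and C13, and the ring carbons C2, C6, C7, C9, C10 and C12, and at them C9-C13 forms, O11-C3 breaks, and C12-O11, C3-C4, C9-C12, C4-C13, C9-C6, C6-C7 and C10-C2 change order. The labelled atoms bear 0.23 e more charge, whatever its sign, at the transition state than at the reactant end of the path. Of every 100 steps computed alike whose labelled atoms bear over 0.10 e more charge, signs aside, at the transition state, acetonitrile in the conductor-like model lowers the barrier in 64, leaves it about the same in 20 and raises it in 16: this step is one of the 64 with the lower barrier; in SMD acetonitrile lowers this step's barrier.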